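`CC(=O)c1cc(C)[c:4]([N:1]=[N+:5]=[N-:9])[n:3]c1>>CC(=O)c1cc(C)[c:4]2[n:3](c1)[n:9][n:5][n:1]2`

`CCOc1cc(C)[c:4]([N:1]=[N+:5]=[N-:9])[n:3]c1>>CCOc1cc(C)[c:4]2[n:3](c1)[n:9][n:5][n:1]2`

Each of the two reactions drawn here, read from left to right, is an azide-tetrazole ring closure.

Both reactions share one frame: a pyridine ring with the ring nitrogen N3, an azide chain on the neighbouring ring carbon C4, and a methyl group on the ring carbon at the other side of C4. The azide chain runs N1, N5, N9, with N1 attached to C4, a formal positive charge on N5 and a formal negative charge on N9. In each reaction the chain end N9 bonds to the ring nitrogen: N3-N9 forms, and no bond breaks as drawn. C4-N1 gains double-bond character. The one group that is changed stands on the ring carbon across the ring from C4, with one further ring carbon between it and N3. The acetyl member carries an acetyl group there, attached through its carbonyl carbon, and the ethoxy member an ethoxy group, attached through its oxygen. This position lies further off from the reacting atoms, and no bond of the group changes as drawn. Each product is a neutral bicycle as drawn: a five-membered ring of four nitrogens and one carbon, fused to the six-membered ring and keeping the member's own group and the methyl group.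

The numbers compared are electronic energies at B3LYP-D3(BJ)/def2-SVP; at 1.0 kcal/mol or less a gap counts as too close to call; both members' barriers are counted from the reactant at its lowest located minimum; each structure is the one optimised in the gas phase, with the solvent model added by a single-point calculation. In the gas phase the barrier is 20.0 kcal/mol for the acetyl member and 21.1 kcal/mol for the ethoxy member: the two lie 1.1 kcal/mol apart, and the acetyl member has the lower barrier. In a conductor-like polarizable continuum model of acetonitrile, the acetyl member has a barrier of 19.0 kcal/mol and the ethoxy member one of 19.6 kcal/mol, a gap of 0.6 kcal/mol: too close to call. Set against the gas phase, the conductor-like model of acetonitrile moves the acetyl member's barrier by -1.0 kcal/mol and the ethoxy member's by -1.5 kcal/mol: the gap (the ethoxy member's barrier less the acetyl member's) goes from +1.1 kcal/mol to +0.6 kcal/mol and so moves by 0.5 kcal/mol. For the 461 pairs counted in this class, which 406 reactions make up, 1.0 kcal/mol is the median size of a barrier's move and 0.3 kcal/mol that of a gap's; eight of ten gaps move by 0.5 kcal/mol or less; where the gap is called in the gas phase, in 87 pairs, the order holds in the conductor-like model of acetonitrile in 63, turns in none and is too close to call in 24; the class's count takes in this pair too. Should a further pair of this class come up, the gap in the conductor-like model of acetonitrile is usually found within 0.5 kcal/mol of the gap in the gas phase; a single barrier is another matter: its median move, 1.0 kcal/mol, is at least twice the gap's, 0.3 kcal/mol; how true the continuum model is lies outside these numbers. The gap of this pair moves by 0.5 kcal/mol, which lies within the 0.5 kcal/mol that covers eight cases of ten; and the order that is called in the gas phase cannot be called in the conductor-like model of acetonitrile.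

How often such an estimate holds was counted on some computed cases of the class; for further cases it may hold less often.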